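`C/[CH:5]=[N+:4](/C)[O-:9].CC[N:7]=[C:3]=[S:2]`

Exam question: what barrier does the step between a nitrone and an isothiocyanate have at each level of theory, and how far do the values differ from level to level?

The answer starts with the groups on the reacting atoms. In the nitrone, C5 carries a methyl group and a hydrogen and is double-bonded to N4. N4 carries a methyl group and a formal positive charge, and O9 on N4 carries a formal negative charge. In the isothiocyanate, an ethyl group stands on N7, and C3 sits between N7 and S2, double-bonded to each. The reaction as drawn is `C/[CH:5]=[N+:4](/C)[O-:9].CC[N:7]=[C:3]=[S:2]>>CC/[N:7]=[C:3]1\[O:9][N:4](C)[C@H:5](C)[S:2]1`.

As drawn, from left to right, this step is a 1,3-dipolar cycloaddition of a nitrone to an isothiocyanate. This way round at the carbon-sulfur double bond is one of several ways in which these two partners could add: at either double bond of the isothiocyanate group, and either way round at each; calculation alone does not settle which way such partners take in an experiment.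

The drawing shows two bonds that form: C5-S2 and O9-C3. C5-N4 drops to a single bond. S2-C3 drops to a single bond as well. The product has a five-membered ring of C3, O9, N4, C5 and S2, and neither formal charge remains. N7 stands outside this ring, double-bonded to C3 and carrying the ethyl group. In the calculation, five of the six labelled atoms form a ring at the saddle point, and a bond that changes lies outside it.

The saddle point and the minima on both sides were optimised at B3LYP-D3(BJ)/def2-SVP, and every other level is a single point on those geometries. How high is the barrier at each level, what reaction energy goes with it, and how far does each barrier stand from the value at the geometry's own level?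

Here the level is B3LYP-D3(BJ)/def2-SVP in the gas phase, energies are told in electronic energy and a barrier is measured from the separated molecules, save where something else is named. The climb to the saddle point comes out as a 7.7 kcal/mol barrier at B3LYP-D3(BJ)/def2-SVP in the gas phase, in electronic energy, above the separated molecules. The first single point gives a 6.9 kcal/mol barrier at M06-2X/6-31G(d)//B3LYP-D3(BJ)/def2-SVP in the gas phase, in electronic energy, above the separated molecules. The second brings a 10.8 kcal/mol barrier at PBE0-D3(BJ)/def2-TZVP//B3LYP-D3(BJ)/def2-SVP in the gas phase, in electronic energy, above the separated molecules. The third yields a 10.5 kcal/mol barrier at ωB97M-V/def2-TZVP//B3LYP-D3(BJ)/def2-SVP in the gas phase, in electronic energy, above the separated molecules.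

Now the reaction energies, from the two reactants to the ring product. The level of the geometries assigns the step a reaction energy of -13.2 kcal/mol at B3LYP-D3(BJ)/def2-SVP in the gas phase, in electronic energy, between the separate, relaxed molecules of the two sides. The first single point gives a reaction energy of -22.3 kcal/mol at M06-2X/6-31G(d)//B3LYP-D3(BJ)/def2-SVP in the gas phase, in electronic energy, between the separate, relaxed molecules of the two sides. The second brings a reaction energy of -16.4 kcal/mol at PBE0-D3(BJ)/def2-TZVP//B3LYP-D3(BJ)/def2-SVP in the gas phase, in electronic energy, between the separate, relaxed molecules of the two sides. The third yields a reaction energy of -19.0 kcal/mol at ωB97M-V/def2-TZVP//B3LYP-D3(BJ)/def2-SVP in the gas phase, in electronic energy, between the separate, relaxed molecules of the two sides.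

That leaves the shifts of the barrier, taken in the same order. For the first single point, from B3LYP-D3(BJ)/def2-SVP to M06-2X/6-31G(d)//B3LYP-D3(BJ)/def2-SVP the barrier, counted from the separated molecules, moves by 0.8 kcal/mol: the two values count as about the same; both barriers are in electronic energy in the gas phase. For the second, from B3LYP-D3(BJ)/def2-SVP to PBE0-D3(BJ)/def2-TZVP//B3LYP-D3(BJ)/def2-SVP the barrier, counted from the separated molecules, rises by 3.1 kcal/mol; both barriers are in electronic energy in the gas phase. For the third, from B3LYP-D3(BJ)/def2-SVP to ωB97M-V/def2-TZVP//B3LYP-D3(BJ)/def2-SVP the barrier, counted from the separated molecules, rises by 2.8 kcal/mol; both barriers are in electronic energy in the gas phase.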